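`C[C:7](C)=[S+:9][O-:5].CN(C)C(=O)C[C:6]#[CH:8]`

Question: which bonds does this step make and change, and how does the step stand among the steps of its class?

Two methyl groups sit on C7 of the sulfine `C[C:7](C)=[S+:9][O-:5]`, where C7 is double-bonded to S9 and S9 is single-bonded to O5. In the alkyne `CN(C)C(=O)C[C:6]#[CH:8]`, C8 is the terminal carbon and bears one hydrogen, while C6 bears a methylene group that links it to the carbonyl carbon of a dimethylamide group. The product is `CN(C)C(=O)C[C:6]1=[CH:8][C:7](C)(C)[S:9][O:5]1`. The step drawn here, read from left to right, is a 1,3-dipolar cycloaddition of a sulfine (a thiocarbonyl oxide) to an alkyne.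

The sulfine is drawn with a formal positive charge on S9 and a formal negative charge on O5; the product is drawn with neither charge. Its five-membered ring holds O5, C6, C8, C7 and S9. C7-C8 forms between the sulfine carbon and the terminal alkyne carbon. O5-C6 forms between the sulfine oxygen and the alkyne carbon that bears the methylene group. C7-S9 drops to a single bond. C6-C8, triple in the alkyne, drops to a double bond. No pair of bonded atoms comes apart. In the product, S9 has two single bonds, one to C7 and one to O5.

All energies are electronic energies in the gas phase; both levels are run on one set of geometries, from B3LYP-D3(BJ)/def2-SVP; by reaction energy is meant the difference between the separate, relaxed molecules of the two sides. The reaction energy of this step is -61.9 kcal/mol at B3LYP-D3(BJ)/def2-SVP, -50.1 kcal/mol at ωB97M-V/def2-TZVP: the reaction energy shifts by +11.8 kcal/mol. Over 679 counted steps of this class, the shift has a median of +11.6 kcal/mol, eight of ten from +9.0 kcal/mol to +13.7 kcal/mol; this step, one of those counted, lies inside that span. As to a further step of the class, its reaction energy at B3LYP-D3(BJ)/def2-SVP plus 11.6 kcal/mol stands for the one at ωB97M-V/def2-TZVP, give or take 2.6 kcal/mol, as far as that span reaches from the median; the margin is on the shift between the two levels alone, not on how accurate either level is. Worked on this step, -61.9 kcal/mol plus 11.6 kcal/mol makes -50.3 kcal/mol; the calculation at ωB97M-V/def2-TZVP has -50.1 kcal/mol; the two values lie 0.2 kcal/mol apart, inside the margin.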